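Groups at the reacting atoms, read off the drawing of `C1CCC([C:3](=[O:5])[SiH3:8])C1>>C1CCC([C:3][O:5][SiH3:8])C1`: C3 is a carbonyl carbon, double-bonded to O5, single-bonded to Si8, and single-bonded to one carbon of a cyclopentane ring. Si8 carries three hydrogens and has C3 as its one other neighbour. O5 is terminal in the reactant, with C3 as its sole partner. As drawn, from left to right, this step is a 1,2-shift of silicon from carbon to oxygen in an acylsilane.

Notes on the rest of the drawing. The ring is a saturated five-membered ring of carbon atoms, and none of its atoms carries a label. It is drawn the same on both sides, and the ring carbon attached to C3 stays attached to it. The three hydrogens stay on Si8. Every bond that changes lies among three atoms: C3, O5 and Si8. Both species are neutral and share one formula, so this is one molecule rearranging, with no partner coming in and nothing leaving.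

Now the bonds. Si8-O5 forms, a new bond between two atoms that have no direct link in the reactant. Si8-C3 breaks. C3-O5 drops to a single bond. New in the product: O5 now bears C3 and Si8, and Si8 hangs from oxygen. C3 bears O5 and the ring carbon, just two bonds drawn at that atom, which leaves it a carbene carbon.

Gas phase, electronic energies, barriers from the reactant at its lowest located minimum; the geometries come from B3LYP-D3(BJ)/def2-SVP. Between B3LYP-D3(BJ)/def2-SVP and B3LYP-D3(BJ)/def2-TZVP this step's barrier moves by -4.5 kcal/mol: from 37.6 kcal/mol to 33.1 kcal/mol. In its class, 77 steps computed alike, the same change comes to -3.6 kcal/mol in the median and to between -4.1 kcal/mol and -3.2 kcal/mol in eight of ten: this step lies under the lower end of that span. For a next step of this class computed alike: add the class's median to the barrier at B3LYP-D3(BJ)/def2-SVP and allow for 0.5 kcal/mol: in eight of ten or more of these steps the sum lay that near the barrier at B3LYP-D3(BJ)/def2-TZVP. For this step the sum is 34.0 kcal/mol and the barrier at B3LYP-D3(BJ)/def2-TZVP 33.1 kcal/mol: 0.9 kcal/mol apart, outside the allowance; without the median added the miss is 4.5 kcal/mol; this step is itself among the 77 steps counted.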